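`COC(=O)[N:7]=[N+:4]=[N-:9].FC[C:5]#[CH:3]>>COC(=O)[n:7]1[n:4][n:9][c:5](CF)[cH:3]1`

`COC(=O)[N:7]=[N+:4]=[N-:9].COCC[C:5]#[CH:3]>>COCC[c:5]1[n:9][n:4][n:7](C(=O)OC)[cH:3]1`

Each of the two reactions drawn here, read from left to right, is a 1,3-dipolar cycloaddition of an azide to an alkyne.

What stays the same in both reactions is the azide, a chain of three nitrogens, N7, N4 and N9, with a methoxycarbonyl group on N7. N4 carries the formal positive charge and N9 the formal negative charge. The partner in each case is an alkyne with a hydrogen on its end carbon, C3, and a side chain on its inner carbon, C5. In both the fluoro member and the methoxymethyl member, N7-C3 forms and N9-C5 forms, and no bond breaks as drawn. The one change lies in the side chain. In each alkyne, C5 is bonded to a methylene carbon. In the fluoro member, that carbon carries a fluorine atom. In the methoxymethyl member, it carries the methoxymethyl group, a second methylene joined to the oxygen of a methoxy group. The changed group therefore sits one atom away from C5, on a carbon that is itself no reacting atom. Each product has a five-membered ring of three nitrogens and two carbons, a triazole. In both products, N7 keeps the methoxycarbonyl group, C3 keeps its hydrogen and C5 keeps the side chain, with C3 lying between N7 and C5 in the ring.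

Both members' barriers are counted from the separated molecules; no lower barrier is named where the two lie within 1.0 kcal/mol; the numbers compared are electronic energies in the gas phase; no structure is optimised anew for either level: the geometries are those of B3LYP-D3(BJ)/def2-SVP. At M06-2X/def2-TZVP, the fluoro member has a barrier of 21.6 kcal/mol and the methoxymethyl member one of 26.2 kcal/mol, a gap of 4.6 kcal/mol with the fluoro member as the lower. For the fluoro member the barrier at ωB97M-V/def2-TZVP is 19.0 kcal/mol, for the methoxymethyl member it is 23.7 kcal/mol, a gap of 4.7 kcal/mol with the fluoro member as the lower. The barriers move by -2.6 kcal/mol for the fluoro member and by -2.5 kcal/mol for the methoxymethyl member between M06-2X/def2-TZVP and ωB97M-V/def2-TZVP; taken as the methoxymethyl member's barrier less the fluoro member's, the gap is +4.6 kcal/mol at M06-2X/def2-TZVP and +4.7 kcal/mol at ωB97M-V/def2-TZVP, a move of 0.1 kcal/mol. Among 697 counted pairs that 504 reactions of the class form, a barrier's move has a median size of 2.6 kcal/mol, a gap's move one of 0.1 kcal/mol, and eight of ten gaps move by no more than 0.3 kcal/mol; of the 364 pairs with a called gap at M06-2X/def2-TZVP the order is the same at ωB97M-V/def2-TZVP for 344, the other way round for none and too close to call for 20; the class's count takes in this pair too. Should a further pair of this class come up, the gap at ωB97M-V/def2-TZVP is estimated as the gap at M06-2X/def2-TZVP, plus or minus 0.3 kcal/mol in eight cases of ten; a single barrier is another matter: its median move, 2.6 kcal/mol, is at least twice the gap's, 0.1 kcal/mol; the 0.3 kcal/mol comes from the spread of the gaps' moves and says nothing of the error of either level. Worked on this pair: a move of 0.1 kcal/mol, within the allowance of 0.3 kcal/mol; and the order stands: the lower barrier is the fluoro member's at M06-2X/def2-TZVP and at ωB97M-V/def2-TZVP.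

How often such an estimate holds was counted on some computed cases of the class; for further cases it may hold less often.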